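`C[C:9]1=[N+:1]([O-:6])CCC1.C[C:4](C=O)=[CH2:3]>>C[C@:9]12CCC[N:1]1[O:6][C@:4](C)(C=O)[CH2:3]2`

`C[C:9]1=[N+:1]([O-:6])CCC1.C[C:4]([N+](=O)[O-])=[CH2:3]>>C[C@:9]12CCC[N:1]1[O:6][C@:4](C)([N+](=O)[O-])[CH2:3]2`

Each of the two reactions drawn here, read from left to right, is a 1,3-dipolar cycloaddition of a nitrone to an alkene.

The formyl member and the nitro member differ in one group, the substituent on C4 of the alkene: a formyl group in the formyl member, a nitro group in the nitro member. The nitrone is the same molecule in both reactions. It is a ring of five atoms, made up of C9, N1 and three methylene carbons, with a methyl group on C9. C9-N1 is the double bond of the ring, and N1 carries a formal positive charge and the formally negative oxygen O6. Each alkene has a methylene end, C3, double-bonded to C4, and C4 also bears a methyl group. Two bonds form in both reactions: C9-C3 joins the nitrone carbon to the methylene end, and O6-C4 joins the nitrone oxygen to the substituted alkene carbon. No bond breaks outright as drawn; C9-N1 drops to a single bond, and C3-C4 drops to a single bond. The varied group thus sits directly on C4, an atom that gains a bond. Each product is a neutral bicyclic compound: a new ring of five atoms, N1, O6, C4, C3 and C9, shares the C9-N1 bond with the ring of the nitrone, and C4 keeps its methyl group and the varied group.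

Which barrier is the lower is said only for gaps over 1.0 kcal/mol; electronic energy and the gas phase apply to every barrier here; a barrier means, for both members, the height above the separated molecules; one set of geometries, from B3LYP-D3(BJ)/def2-SVP, serves both levels. Each member's transition state is the exo one; the endo paths are not compared here.

For the formyl member the barrier at B3LYP-D3(BJ)/def2-SVP is 7.0 kcal/mol, for the nitro member it is 4.0 kcal/mol: the nitro member has the lower barrier, by 3.0 kcal/mol.

At ωB97M-V/def2-TZVP the calculation gives 14.0 kcal/mol for the formyl member and 10.7 kcal/mol for the nitro member; the gap is 3.3 kcal/mol, and the lower barrier is the nitro member's.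

With the change of level the formyl member's barrier moves by +7.0 kcal/mol and the nitro member's by +6.7 kcal/mol; the gap, the nitro member's barrier less the formyl member's, goes from -3.0 kcal/mol to -3.3 kcal/mol: a move of 0.3 kcal/mol.

Across 340 counted pairs of 432 reactions in this class, by size, the median move is 5.3 kcal/mol for a barrier and 0.6 kcal/mol for a gap, and eight gaps of ten move by 1.0 kcal/mol or less; of the 249 pairs whose gap is called at B3LYP-D3(BJ)/def2-SVP, the order at ωB97M-V/def2-TZVP is the same in 214, the reverse in 1 and too close to call in 34; this pair is one of those counted.

Turning to a further pair of the class, the gap at ωB97M-V/def2-TZVP is usually found within 1.0 kcal/mol of the gap at B3LYP-D3(BJ)/def2-SVP; a single barrier is another matter: its median move, 5.3 kcal/mol, is at least twice the gap's, 0.6 kcal/mol; the 1.0 kcal/mol comes from the spread of the gaps' moves and says nothing of the error of either level.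

This pair's gap moves by 0.3 kcal/mol, within the allowance of 1.0 kcal/mol; and the order stands: the lower barrier is the nitro member's at B3LYP-D3(BJ)/def2-SVP and at ωB97M-V/def2-TZVP.

How often such an estimate holds was counted on some computed cases of the class; for further cases it may hold less often.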